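Notes to self on `[CH:9]#[N+:8][CH2-:4].C[C:5](C)=[CH:6]C=O>>C[C:5]1(C)[CH:9]=[N:8][CH2:4][C@@H:6]1C=O`. First, what sits on the reacting atoms. In `[CH:9]#[N+:8][CH2-:4]` the methylene end C4 carries the formal negative charge, N8 the positive one, and C9 is the other carbon end, bearing one hydrogen. In `C[C:5](C)=[CH:6]C=O` C5 bears two methyl groups and C6 bears the aldehyde group. C9-C5 forms and C4-C6 forms, so a five-membered ring closes. C5-C6 drops to a single bond, and N8-C9 drops from a triple to a double bond. In the transition state the aldehyde's carbonyl group is s-cis to the reacting C5-C6 double bond.

What would one expect from the structures alone? The forecaster reasoned that such a high-energy ylide should react with a conjugated alkene over a low intrinsic barrier. It reasoned that two features should push the barrier up: C5 with its two methyl groups would have to become a quaternary centre, and the anionic carbon C4 would attack the carbon next to the aldehyde group, which the forecaster judged the less natural polarity match, probably mistakenly, since the more nucleophilic end of such an ylide is usually the nitrile carbon, here C9. The s-cis shape was expected to cost little, since the forecaster thought conjugation in the enal would persist. For the reaction energy, the forecaster argued that trading an alkene pi bond and the ylide's charge separation for two sigma bonds and an imine should release a lot of energy.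

Convention before any number: energies are given in electronic energy at ωB97M-V/def2-TZVP//B3LYP-D3(BJ)/def2-SVP in the gas phase, unless something else is named, and a barrier is counted from the separated molecules. At the saddle point the calculation finds a barrier in electronic energy above the separated molecules at ωB97M-V/def2-TZVP//B3LYP-D3(BJ)/def2-SVP in the gas phase that comes to 3.2 kcal/mol. On the barrier, the blind forecast of 11.0 kcal/mol for the barrier in electronic energy above the separated molecules at ωB97M-V/def2-TZVP//B3LYP-D3(BJ)/def2-SVP in the gas phase was 7.8 kcal/mol too high. Across the whole step there is a reaction energy in electronic energy between the separate, relaxed molecules of the two sides at ωB97M-V/def2-TZVP//B3LYP-D3(BJ)/def2-SVP in the gas phase that comes to -71.5 kcal/mol. The blind forecast of -56.0 kcal/mol for the reaction energy in electronic energy between the separate, relaxed molecules of the two sides at ωB97M-V/def2-TZVP//B3LYP-D3(BJ)/def2-SVP in the gas phase was 15.5 kcal/mol too high.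

Now the same saddle point in other kinds of energy. With vibrations included, going from electronic energy to electronic energy with zero-point energy at B3LYP-D3(BJ)/def2-SVP in the gas phase raises the barrier, counted from the separated molecules, by 1.5 kcal/mol. Next, going from electronic energy to enthalpy at B3LYP-D3(BJ)/def2-SVP in the gas phase moves the barrier, counted from the separated molecules, by 0.7 kcal/mol, which counts as about the same. Then going from electronic energy to free energy (low modes after Grimme, 1 atm) at B3LYP-D3(BJ)/def2-SVP in the gas phase raises the barrier, counted from the separated molecules, by 13.9 kcal/mol. The standard state of a free energy is the reference concentration or pressure assigned to every species, for dissolved species one mole per litre. With that reference the result is a barrier in free energy (low modes after Grimme, 1 M) above the separated molecules at ωB97M-V/def2-TZVP//B3LYP-D3(BJ)/def2-SVP in the gas phase that comes to 15.2 kcal/mol.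

Last, the starting point of the count. With the other zero the computed value is a barrier in electronic energy above the complex of the two partners at ωB97M-V/def2-TZVP//B3LYP-D3(BJ)/def2-SVP in the gas phase that comes to 8.1 kcal/mol.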